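The bromo member is `Br[C:8]#[N+:9][O-:5].[CH2:6]=[O:4]>>Br[C:8]1=[N:9][O:5][CH2:6][O:4]1`, the methyl member `C[C:8]#[N+:9][O-:5].[CH2:6]=[O:4]>>C[C:8]1=[N:9][O:5][CH2:6][O:4]1`. One class holds both reactions shown: taken from left to right as drawn, either one is a 1,3-dipolar cycloaddition of a nitrile oxide to a carbonyl group.

In both members, formaldehyde stands on the left-hand side beside a nitrile oxide, and one molecule stands on the right-hand side. The nitrile oxide is the chain C8, N9, O5, with a triple bond from C8 to N9, a positive formal charge on N9 and a negative one on O5; in formaldehyde, C6 carries O4 by a double bond. The right-hand side is a neutral five-membered ring running C8, N9, O5, C6, O4 and back to C8. Two bonds are new there: C8-O4 forms and O5-C6 forms. No bond between labelled atoms is gone. C8-N9 is a double bond on the right-hand side, and O4-C6 drops to a single bond. The one group changed is the substituent on C8: a bromine atom in the bromo member, a methyl group in the methyl member. On each side it sits directly on C8, an atom whose bonds change.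

A difference of 1.0 kcal/mol or less is too close to call; above that, the lower reaction energy is the more negative or less positive one; the four numbers rest on the structures optimised in the gas phase; a reaction energy is, for both members, the difference between the separate, relaxed molecules of the two sides, left-hand side subtracted from right-hand side; the four reaction energies are electronic energies, computed at B3LYP-D3(BJ)/def2-SVP. In the gas phase the bromo member shows a reaction energy of -38.9 kcal/mol, the methyl member one of -36.7 kcal/mol, so that the bromo member lies 2.2 kcal/mol lower. For the reaction energy in a conductor-like polarizable continuum model of acetonitrile the calculation returns -37.4 kcal/mol for the bromo member and -34.4 kcal/mol for the methyl member; the two differ by 3.0 kcal/mol, with the bromo member the lower. Run the methyl member's reaction forwards and the bromo member's backwards, on paper: the energy of that exchange is the methyl member's reaction energy less the bromo member's. The bromo member's reaction energy shifts by +1.5 kcal/mol between the gas phase and the conductor-like model of acetonitrile; the methyl member's shifts by +2.3 kcal/mol; the difference was +2.2 kcal/mol and becomes +3.0 kcal/mol: a change of 0.8 kcal/mol. The count for this class covers 42 pairs built from 42 reactions: the median shift of a reaction energy is 2.7 kcal/mol in size, the median change of a difference 0.4 kcal/mol; eight in ten differences change by 0.7 kcal/mol or less; of 40 pairs with a lower member in the gas phase, that member is still the lower in the conductor-like model of acetonitrile in 37, the other one in none, and the call is too close in 3; the pairs counted for the class include this pair. In the case of one more pair from this class, no correction is applied: the difference in the gas phase is taken over in the conductor-like model of acetonitrile, and eight times out of ten that misses by 0.7 kcal/mol or less; the lower member stays the lower in 37 of 40 pairs that can be ranked; for a single reaction energy the median shift is 2.7 kcal/mol: at least twice a difference's 0.4 kcal/mol; what is measured is the change of medium, not the error of the continuum model. Held against that rule, this pair's difference changes by 0.8 kcal/mol, outside the rule's 0.7 kcal/mol; the bromo member stays the lower member, in the gas phase and in the conductor-like model of acetonitrile.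

How often such an estimate holds was counted on some computed cases of the class; for further cases it may hold less often.

With the geometries unchanged, a better level, ωB97M-V/def2-TZVP, gives gas-phase reaction energies of -47.5 kcal/mol for the bromo member and -44.1 kcal/mol for the methyl member.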